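How far along its path does the saddle point of the step `[CH:3]#[N+:5][NH-:2].CO/[CH:8]=[CH:6]/[N+](=O)[O-]>>CO[C@H:8]1[CH:3]=[N:5][NH:2][C@@H:6]1[N+](=O)[O-]` lie, and where does that place this step among its like?

On the left, C3 carries one hydrogen and is triply bonded to N5, which bears a formal positive charge. N5 is singly bonded to N2, which carries one hydrogen and a formal negative charge. The first reactant has no group other than hydrogen on any of these three atoms. In the second reactant, C8 and C6 are joined by a double bond, and each carries one hydrogen. C8 also bears a methoxy group, attached through its oxygen, and C6 bears a nitro group, attached through its nitrogen. The methoxy group and the nitro group therefore sit on neighbouring carbons, one at each end of the double bond.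

As drawn, from left to right, this step is a 1,3-dipolar cycloaddition of a nitrile imine to an alkene.

Comparing the two sides atom by atom gives the account of the step. C3 and C8 are bonded on the right, so C3-C8 forms. N2 and C6 are bonded on the right, so N2-C6 forms. These are the two bonds that form, and no bond of either reactant is lost as drawn. C3-N5 is triple on the left and double on the right. C8-C6 drops to a single bond. N5 and N2 are singly bonded on both sides as drawn, and on the right neither carries a formal charge.

The product is a ring of five atoms, which run C8, C3, N5, N2, C6 and back to C8. C3 keeps its hydrogen and is doubly bonded to N5, and N2 keeps its hydrogen. C8 holds the methoxy group and a hydrogen, and it is bonded to C3. C6 holds the nitro group and a hydrogen, and it is bonded to N2. The carbon end of the first reactant thus meets the carbon with the methoxy group, and the nitrogen end meets the carbon with the nitro group. C8 and C6 are both drawn with a defined configuration in the product. At the saddle point, the reacting atoms C3, C8, C6, N2 and N5 form a ring of five atoms.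

At B3LYP-D3(BJ)/def2-SVP in the gas phase: electronic energies, counted from the complex of the two partners; a bond's progress is the share made of its change in Wiberg bond order between the path's two ends. The step has a barrier of 15.0 kcal/mol and a reaction energy of -47.3 kcal/mol. The saddle point in numbers: C3-C8 2.11 Å (bond order 0.37) and N2-C6 2.43 Å (bond order 0.21). At the saddle point the two forming bonds have come 29% of their way on the mean; its class, 273 steps computed alike, has a median of 23%, with eight of ten from 19% to 26%: this step lies over the upper end of that span. Up to a reaction energy of -56.0 kcal/mol, their median, these steps make up the more downhill half, with saddle points at a median of 22%; the other half at 25%: in this class the bonds have come less far at the saddle points of the more downhill steps; this step is of the less downhill half. Beside two other classes computed alike, from the most downhill on, each with its median reaction energy and the median of how far the bonds have come at its saddle points: this step's own class, 273 steps: -56.0 kcal/mol, 23%; 142 steps of the kind a loss of carbon dioxide from a beta-lactone ([2+2] cycloreversion to an alkene): -14.7 kcal/mol, 59%; 73 steps of the kind a 1,5-shift of an acyl group between the two oxygens of an enol ester of a 1,3-dicarbonyl compound: +0.3 kcal/mol, 50%. On a next step of this step's class allow for 4 points to either side of the class's median: eight of ten or more of its steps lie within that; less far the more downhill that next step is. For steps much like this one the more reliable ωB97M-V/def2-TZVP puts the reaction energy about 8 kcal/mol lower than B3LYP-D3(BJ)/def2-SVP does, which would make it about -55 kcal/mol for this step. At ωB97M-V/def2-TZVP the median reaction energy for this step's class would be about -63 kcal/mol in place of -56.0 kcal/mol.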